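How do I read this step from its structures, and what can I say of its reaction energy?

Start with the drawing, which shows what sits on and next to the reacting atoms: `o1[cH:6][cH:4][cH:3][cH:5]1.O=C1C=CC(=O)[CH:7]=[C:1]1Br>>O=C1C=CC(=O)[C@@H:7]2[C@H:5]3O[C@H:6]([CH:4]=[CH:3]3)[C@:1]12Br`. The step drawn here, read from left to right, is a Diels-Alder reaction.

On the left stand two molecules. One is furan, a five-membered ring of four carbons and one oxygen. C5 and C6 are the two carbons bonded to that oxygen, each bearing a hydrogen; C3 and C4 lie between them, with C3 joined to C5 and C4 joined to C6. The other is a benzoquinone, a six-membered carbon ring with two carbonyl groups across from each other and two carbon-carbon double bonds, one of which is C1-C7. A bromine sits on C1 and a hydrogen on C7, and each of these two carbons is bonded to a carbonyl carbon.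

On the right stands one molecule. The new bonds are C6-C1 and C5-C7. C1-C7 drops to a single bond, as do C6-C4 and C3-C5, while C4-C3 rises to a double bond. The new six-membered carbon ring runs C1, C7, C5, C3, C4, C6, and the oxygen of furan bridges it from C5 to C6. C1, C7, C5 and C6 are drawn as stereocentres in the product.

Everything here is at B3LYP-D3(BJ)/def2-SVP in the gas phase, the geometries and harmonic frequencies too; both reaction energies are taken between the separate, relaxed molecules of the two sides, the reactant side's energy being taken off the product side's; throughout this class two molecules become one. In electronic energy the reaction energy is -5.7 kcal/mol, with zero-point energy -2.6 kcal/mol: this step's correction comes to +3.1 kcal/mol. The correction is a change in zero-point energy, the energy that every vibration keeps even at absolute zero: one molecule made from two has more vibrations than the two had together. Taking every class together, over 22,029 computed steps in which two molecules become one, none larger than 28 non-hydrogen atoms, the correction has a median of +4.5 kcal/mol, and four in five lie between +3.4 kcal/mol and +5.6 kcal/mol; so a step of no known class is estimated by its electronic reaction energy plus 4.5 kcal/mol, with 1.1 kcal/mol as the margin. That margin comes from the classes counted, most of them cycloadditions, and holds less often outside them. +5.1 kcal/mol is the median correction of 4,083 counted steps of this one class; four in five of them lie from +3.6 kcal/mol to +5.6 kcal/mol; this step's own correction lies under that range. With the class known, add 5.1 kcal/mol to a further step's electronic reaction energy to get the one with zero-point energy, with a margin of 1.5 kcal/mol, as far as that range reaches from the median; neither margin says how accurate a reaction energy is at this level: each measures the spread of the correction. For this step the count of molecules alone leads to -1.2 kcal/mol, the calculation to -2.6 kcal/mol: a gap of 1.4 kcal/mol, outside the count's margin of 1.1 kcal/mol. With the class known, -5.7 kcal/mol plus 5.1 kcal/mol comes to -0.6 kcal/mol, which leaves 2.0 kcal/mol to the computed -2.6 kcal/mol, outside the class's margin of 1.5 kcal/mol; of the two the rule by the count of molecules lands nearer.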